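`NC(=O)C[C:9]([N:7]=[CH2:1])=[CH2:4]`

One bond has to be made in this step, C4-N7, and none has to be broken. The reactant is `NC(=O)C[C:9]([N:7]=[CH2:1])=[CH2:4]`. In it C9 carries three things: the methylene group that leads to the primary amide, the terminal methylene carbon C4 through a double bond, and the nitrogen N7 through a single bond. N7 in turn is doubly bonded to a second terminal methylene carbon, C1. C4 and N7 are therefore both neighbours of C9, and a link between them closes a ring of three atoms made up of C9, N7 and C4. The product is `NC(=O)C[C-:9]1[N+:7](=[CH2:1])[CH2:4]1`. As drawn, N7 now has bonds to C9, C4 and C1 and bears a positive formal charge, while C9 bears a negative formal charge and keeps its methylene link to the amide. The bond C9-C4 drops to a single bond in the drawing. The bond between C1 and N7 is drawn double on both sides of the arrow. The amide group appears unchanged in both structures and takes no part in the list of changing bonds.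

Several questions are open once the structures have been read. How high is the climb from an uncharged open chain to a ring of three atoms with separated formal charges? Where on the path does the transition state lie? How long is C4-N7 at that place, and how much bond is there between the two atoms? How does the molecule stand at the product end of the stretch in which the bonds change?

Two conventions are needed for the answers. For the energies, what follows is electronic energy at B3LYP-D3(BJ)/def2-SVP in the gas phase wherever nothing else is named, with each barrier counted from the minimum at the reactant end of the path. For the bonding, bond orders are Wiberg bond orders in the IAO basis.

The path is followed from the reactant end, and the quantity to watch is the contact between the methylene carbon C4 and the nitrogen N7 across C9. As to the course of the path, the calculation finds that the path runs in one stage. The place to look at on it is the top of the energy profile, where the ring of three atoms is closing. The calculation gives the following for that place: 69% into the stretch of the path in which the bonds change, the electronic energy at B3LYP-D3(BJ)/def2-SVP in the gas phase stands at 64.8 kcal/mol above the minimum at the reactant end of the path; C4-N7 is 1.73 Å long (bond order 0.64). On the position of the saddle point, judged by how far the bond changes have come, the transition state is late.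

The height of the profile at its top is the barrier of the step. The calculation gives a barrier of 64.8 kcal/mol in electronic energy above the minimum at the reactant end of the path at B3LYP-D3(BJ)/def2-SVP in the gas phase. A single-point energy on the same geometries gives a barrier of 68.7 kcal/mol in electronic energy above the minimum at the reactant end of the path at ωB97M-V/def2-TZVP//B3LYP-D3(BJ)/def2-SVP in the gas phase.

What remains is the product side of the saddle point. There the thing to look at is again the distance between C4 and N7, now within the ring, along with the energy that the charged ring keeps relative to the open chain. Close to the end of the stretch the calculation finds that 98% into the stretch of the path in which the bonds change, the electronic energy at B3LYP-D3(BJ)/def2-SVP in the gas phase stands at 58.1 kcal/mol above the minimum at the reactant end of the path; C4-N7 is 1.55 Å long (bond order 0.86).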